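The reaction `CC[C@]1(C(=O)OC)C[C@@H:6]2[CH:2]=[N:3][C@H:4]1[N:9]=[N:5]2>>CC[C@]1(C(=O)OC)C[CH:6]=[CH:2][N:3]=[CH:4]1.[N:5]#[N:9]` requires two bonds to be broken, C6-N5 and N9-C4. The step drawn here, read from left to right, is a retro-Diels-Alder loss of dinitrogen from the bicyclic adduct of an azine and an alkene. The reactant `CC[C@]1(C(=O)OC)C[C@@H:6]2[CH:2]=[N:3][C@H:4]1[N:9]=[N:5]2` is a bicycle with C6 and C4 as its bridgeheads, each a stereocentre bearing one hydrogen. Three two-atom bridges join them. The first is the nitrogen pair N5 and N9, linked by a double bond, with N5 on C6 and N9 on C4. The second is the imine unit, in which C2 carries one hydrogen, is attached to C6 and is double-bonded to N3, while N3 is attached to C4. The third is a carbon pair: a methylene group on C6 and, on C4, a quaternary carbon bearing an ethyl group and a methyl ester group. Loss of N5 and N9 releases dinitrogen `[N:5]#[N:9]`, in which N5-N9 rises to a triple bond. The six-membered ring of `CC[C@@]1(C(=O)OC)[CH:4]=[N:3][CH:2]=[CH:6]C1` remains: in it C6-C2 rises to a double bond, C4-N3 rises to a double bond, and N3-C2 drops to a single bond. Geometries from B3LYP-D3(BJ)/def2-SVP; on them electronic energies in the gas phase, barriers from the reactant at its lowest located minimum. 9.5 kcal/mol at M06-2X/def2-TZVP, 10.9 kcal/mol at ωB97M-V/def2-TZVP: this step's barrier moves by +1.4 kcal/mol between the two. Among the 376 steps of its class computed alike the median move is +1.3 kcal/mol; between +1.2 kcal/mol and +1.5 kcal/mol lie eight of ten: this step lies inside that span. Take the barrier at M06-2X/def2-TZVP of a next step computed alike and add the median of its class; the barrier at ωB97M-V/def2-TZVP should lie within 0.2 kcal/mol of that: of the steps counted, eight of ten or more bear that out. Taken as it is, this step's barrier at M06-2X/def2-TZVP misses the one at ωB97M-V/def2-TZVP by 1.4 kcal/mol; once the median is added the distance is 0.1 kcal/mol (the sum: 10.8 kcal/mol): within the allowance. This step is not among the 376 steps counted.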